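`C/[N:1]=[N+:3](\C)[N-:7]C.O=[N+]([O-])[CH:5]=[CH2:8]>>C[N:1]1[N:3](C)[N:7](C)[C@@H:5]([N+](=O)[O-])[CH2:8]1`

`C/[N:1]=[N+:3](\C)[N-:7]C.N#CC[CH:5]=[CH2:8]>>C[N:1]1[N:3](C)[N:7](C)[C@H:5](CC#N)[CH2:8]1`

Taken from left to right as drawn, each of the two reactions is a 1,3-dipolar cycloaddition of an azimine to an alkene.

The nitro member and the cyanomethyl member share one left-hand partner, the azimine: a chain of N1, N3 and N7 with a methyl group on each nitrogen, N1 and N3 joined by a double bond, a formal positive charge on N3 and a formal negative charge on N7. Beside it stands in each case an alkene with a double bond between C5 and C8, where C8 is a terminal methylene carbon. The right-hand side of each reaction is one molecule, a saturated five-membered ring running through N1, N3, N7, C5 and C8. In both members two new bonds close this ring, N1-C8 and N7-C5. N1-N3 drops to a single bond, C8-C5 drops to a single bond, and the formal charges on N3 and N7 are gone. The one group that is changed is the substituent on C5. On the left-hand side it stands on an alkene carbon, on the right-hand side on the ring carbon that carries the new bond to N7. In the nitro member the nitrogen of the nitro group is bonded directly to C5. In the cyanomethyl member a methylene carbon is bonded to C5, and the cyano group stands on that methylene carbon, one atom removed from C5.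

The same structures, those optimised in the gas phase, are used in both media; two reaction energies within 1.0 kcal/mol of each other are too close to call; otherwise the more negative one is named as the lower; the level B3LYP-D3(BJ)/def2-SVP and electronic energy are common to the four reaction energies; for both members the reaction energy is taken between the separate, relaxed molecules of the two sides, right-hand side less left-hand side. In the gas phase the nitro member shows a reaction energy of -36.9 kcal/mol, the cyanomethyl member one of -34.4 kcal/mol; the two differ by 2.5 kcal/mol, with the nitro member the lower. The nitro member's reaction energy in a conductor-like polarizable continuum model of acetonitrile amounts to -32.6 kcal/mol, the cyanomethyl member's to -31.3 kcal/mol, so that the nitro member lies 1.3 kcal/mol lower. Run the cyanomethyl member's reaction forwards and the nitro member's backwards, on paper: the energy of that exchange is the cyanomethyl member's reaction energy less the nitro member's. Between the gas phase and the conductor-like model of acetonitrile the shifts in reaction energy are +4.3 kcal/mol for the nitro member, +3.1 kcal/mol for the cyanomethyl member; with its sign, the difference is +2.5 kcal/mol before and +1.3 kcal/mol after the change, 1.2 kcal/mol apart. Within the class (300 counted pairs from 222 reactions), a pair's difference changes by a median of 1.0 kcal/mol, against 6.1 kcal/mol for a reaction energy alone, both as sizes; in eight pairs out of ten the change is 1.8 kcal/mol or less; of 235 pairs with a lower member in the gas phase, that member is still the lower in the conductor-like model of acetonitrile in 204, the other one in 1, and the call is too close in 30; this pair is one of the pairs counted for the class. For a pair of the class that was not counted, the difference in the gas phase is kept as the estimate in the conductor-like model of acetonitrile, with 1.8 kcal/mol either way covering eight cases out of ten; of the 235 ranked pairs the ranking survives in 204; a difference changes by 1.0 kcal/mol in the median, a reaction energy on its own shifts by 6.1 kcal/mol: at least twice as much; agreement between the two settings is counted; the accuracy of the continuum model is a separate matter. For this pair the rule is off by 1.2 kcal/mol, a miss within the 1.8 kcal/mol that covers eight pairs in ten; the ranking is the same both times: the nitro member lies lower in the gas phase and in the conductor-like model of acetonitrile.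

How often such an estimate holds was counted on some computed cases of the class; for further cases it may hold less often.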